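In `c1coc(N=[C:7]=[N:4]c2ccco2)c1.[O:8]=[CH:9][OH:5]>>c1coc(/N=[C:7](/[NH:4]c2ccco2)[O:8][CH:9]=[O:5])c1`, which bonds have to be made and which broken? You make N4-H5 and C7-O8, and you break O5-H5. As drawn, from left to right, this step is an addition of a carboxylic acid to a carbodiimide over a ring of six, giving the O-acylisourea.

What are the two molecules? On the left you have the carbodiimide `[C:7](=Nc1ccco1)=[N:4]c1ccco1`. Its central carbon, C7, carries two double bonds, one to N4 and one to a second nitrogen, and it bears no hydrogen. Each of these two nitrogens carries a furan ring, joined through the ring carbon next to the ring oxygen. The partner is formic acid, `[O:8]=[CH:9][OH:5]`: C9 bears one hydrogen, a double bond to O8 and a single bond to O5, and O5 carries H5.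

Which atoms meet? The acid's carbonyl oxygen, O8, is the atom that goes to C7, and its hydroxyl hydrogen, H5, is the atom that goes to N4. What becomes of the double bonds? N4-C7 drops to a single bond. O8-C9 drops to a single bond, and C9-O5 rises to a double bond. And what is new in the product, `[O:5]=[CH:9][O:8]/[C:7](=N\c1ccco1)[NH:4]c1ccco1`? N4 now bears the former H5, O8 now links C7 to C9, and O5 is now the carbonyl oxygen on C9.

On geometries from B3LYP-D3(BJ)/def2-SVP throughout: electronic energies in the gas phase, with barriers from the separated molecules. +6.4 kcal/mol: by so much this step's barrier moves from B3LYP-D3(BJ)/def2-SVP, 6.1 kcal/mol, to ωB97M-V/def2-TZVP, 12.5 kcal/mol. In its class 53 steps are computed alike, median move +6.5 kcal/mol; eight of ten are found in the span from +5.8 kcal/mol to +7.2 kcal/mol: this step lies inside that span. For a next step of this class computed alike, add the class's median to its barrier at B3LYP-D3(BJ)/def2-SVP and allow 0.7 kcal/mol either way for the barrier at ωB97M-V/def2-TZVP: in eight of ten cases or more a counted step stayed within the allowance. With no median added, this step's two barriers, 6.1 kcal/mol and 12.5 kcal/mol, are 6.4 kcal/mol apart; the sum with the median, 12.6 kcal/mol, is 0.1 kcal/mol off, within the allowance. This step is one of the 53 steps counted.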